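`CO[Si](OC)(OC)/[CH:9]=[CH:1]/C(=[OH+])[CH:4]=[CH2:8]`

A: C9 bears the trimethoxysilyl group, C1 and C4 flank the carbon that carries the protonated oxygen, and C8 is a methylene end: `CO[Si](OC)(OC)/[CH:9]=[CH:1]/C(=[OH+])[CH:4]=[CH2:8]>>CO[Si](OC)(OC)[C@H:9]1[CH2:8][CH+:4]C(O)=[CH:1]1`.

B: Which bonds change?

A: C8-C9 forms, C8-C4 drops to a single bond, C1-C9 drops to a single bond, the protonated C=O drops to a single bond and the bond from that carbonyl carbon to C1 rises to a double bond. The drawn product holds a five-membered ring. As drawn, from left to right, this step is a Nazarov cyclisation.

B: How high is the barrier, then? And which kind of energy and which starting point does that figure belong to?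

A: We need a convention for that: barriers are counted from the reactant at its lowest located minimum; unless something else is named they are given in electronic energy, in the gas phase, at ωB97M-V/def2-TZVP//B3LYP-D3(BJ)/def2-SVP. On that footing the calculation finds a barrier in electronic energy above the reactant at its lowest located minimum at ωB97M-V/def2-TZVP//B3LYP-D3(BJ)/def2-SVP in the gas phase that comes to 17.4 kcal/mol.

B: What happens once the molecule vibrates?

A: Next comes a barrier in electronic energy with zero-point energy above the reactant at its lowest located minimum at ωB97M-V/def2-TZVP//B3LYP-D3(BJ)/def2-SVP in the gas phase that comes to 16.3 kcal/mol. Going from electronic energy to electronic energy with zero-point energy at B3LYP-D3(BJ)/def2-SVP in the gas phase lowers the barrier, counted from the reactant at its lowest located minimum, by 1.1 kcal/mol.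

B: And enthalpy?

A: The climb comes out as a barrier in enthalpy above the reactant at its lowest located minimum at ωB97M-V/def2-TZVP//B3LYP-D3(BJ)/def2-SVP in the gas phase that comes to 15.7 kcal/mol. Going from electronic energy to enthalpy at B3LYP-D3(BJ)/def2-SVP in the gas phase lowers the barrier, counted from the reactant at its lowest located minimum, by 1.7 kcal/mol.

B: Free energy?

A: The saddle point stands at a barrier in free energy (harmonic, 1 atm) above the reactant at its lowest located minimum at ωB97M-V/def2-TZVP//B3LYP-D3(BJ)/def2-SVP in the gas phase that comes to 17.1 kcal/mol. Going from electronic energy to free energy (harmonic, 1 atm) at B3LYP-D3(BJ)/def2-SVP in the gas phase moves the barrier, counted from the reactant at its lowest located minimum, by 0.3 kcal/mol, which counts as about the same.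

B: What is done about the soft vibrations?

A: The treatment after Grimme gives each vibration an entropy between that of a harmonic oscillator and that of a free rotor, nearer the rotor the softer the vibration, while zero-point energy and enthalpy stay harmonic. Treated that way, the climb comes to a barrier in free energy (low modes after Grimme, 1 atm) above the reactant at its lowest located minimum at ωB97M-V/def2-TZVP//B3LYP-D3(BJ)/def2-SVP in the gas phase that comes to 17.2 kcal/mol.

B: And the standard state?

A: The harmonic figure becomes a barrier in free energy (harmonic, 1 M) above the reactant at its lowest located minimum at ωB97M-V/def2-TZVP//B3LYP-D3(BJ)/def2-SVP in the gas phase that comes to 17.1 kcal/mol. The figure after Grimme becomes a barrier in free energy (low modes after Grimme, 1 M) above the reactant at its lowest located minimum at ωB97M-V/def2-TZVP//B3LYP-D3(BJ)/def2-SVP in the gas phase that comes to 17.2 kcal/mol.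

B: Now the starting point. Where does the count begin?

A: One molecule goes in, so there are no two partners to separate. A second starting point does exist, at the end of the path itself. Counted from there, the calculation has a barrier in electronic energy above the minimum at the reactant end of the path at ωB97M-V/def2-TZVP//B3LYP-D3(BJ)/def2-SVP in the gas phase that comes to 16.2 kcal/mol.

B: Where does the step lead?

A: The geometry level has a reaction energy in electronic energy between the minima at the two ends of the path at B3LYP-D3(BJ)/def2-SVP in the gas phase that comes to -11.9 kcal/mol. The step ends with a reaction energy in electronic energy between the minima at the two ends of the path at ωB97M-V/def2-TZVP//B3LYP-D3(BJ)/def2-SVP in the gas phase that comes to -14.1 kcal/mol.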